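`OC1([CH2:4][C:9]#[N:1])CC1`

The bonds at issue are C4-N1 and C4-C9, in `OC1([CH2:4][C:9]#[N:1])CC1>>OC1([CH2:4][N+:1]#[C-:9])CC1`. A carbon-nitrogen bond forms and a carbon-carbon bond breaks: this step and the other members of its class, steps that start from one molecule, taken from two public data sets and computed anew, share this pattern of bonds. The class takes in which changing bonds share an atom and leaves out all else in a structure; in size the members go up to 10 non-hydrogen atoms. The reactant is a cyclopropanol: a three-membered carbon ring in which one ring carbon bears a hydroxyl group and a cyanomethyl side chain. The other two ring carbons are plain methylene groups. The side chain starts at C4, a methylene carbon with two hydrogens, whose remaining bonds run to the hydroxyl-bearing ring carbon and to C9. C9 is the nitrile carbon, triply bonded to N1, which stands at the end of the chain and bears nothing further. Neither atom carries a formal charge in the reactant. C4 is the atom that both changing bonds share, with C9 as its partner in the reactant and N1 as its partner in the product. C4-C9 breaks, and C4-N1 forms between the two ends of the three-atom row C4, C9, N1. The product is the isocyanide `[C-:9]#[N+:1][CH2:4]C1(O)CC1`, whose new bond puts C4 on N1; N1 bears a formal plus charge, and C9, now the terminal atom, bears a formal minus charge. On geometries from B3LYP-D3(BJ)/def2-SVP throughout: electronic energies in the gas phase, with barriers from the minimum at the reactant end of the path. 60.5 kcal/mol at B3LYP-D3(BJ)/def2-SVP, 55.9 kcal/mol at ωB97M-V/def2-TZVP: this step's barrier moves by -4.6 kcal/mol between the two. The 297 steps of its class computed alike show -1.9 kcal/mol in the median for that change, eight of ten between -5.2 kcal/mol and +5.7 kcal/mol: this step lies inside that span. Here the allowance outweighs the class's median move, -1.9 kcal/mol; for a next step computed alike expect the barrier at ωB97M-V/def2-TZVP within 7.6 kcal/mol of its barrier at B3LYP-D3(BJ)/def2-SVP plus the class's median: eight of ten or more of the counted steps lay inside. With nothing added this step's barriers at B3LYP-D3(BJ)/def2-SVP and at ωB97M-V/def2-TZVP lie 4.6 kcal/mol apart; adding the median gives 58.6 kcal/mol and leaves 2.7 kcal/mol: within the allowance. This step is itself among the 297 steps counted.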